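`CC/[CH:2]=[N+:1](/C)[CH2-:9].C[CH:3]=[CH2:4]`

Let me think this through. Five reacting atoms form the ring I have to watch: N1, C2, C3, C4 and C9. I write the reaction down as drawn: `CC/[CH:2]=[N+:1](/C)[CH2-:9].C[CH:3]=[CH2:4]>>CC[C@H:2]1[N:1](C)[CH2:9][CH2:4][C@H:3]1C`. As drawn, from left to right, this step is a 1,3-dipolar cycloaddition of an azomethine ylide to an alkene.

I read the left side. The dipole is `CC/[CH:2]=[N+:1](/C)[CH2-:9]`. N1 carries the positive charge and is double-bonded to C2. C9 is a methylene end with the negative charge, joined to N1 by a single bond. N1 also holds a methyl group. C2 holds an ethyl group. The partner is `C[CH:3]=[CH2:4]`. C3 and C4 share the double bond. C3 holds a methyl group, and C4 is the terminal methylene.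

Now the right side. The product is `CC[C@H:2]1[N:1](C)[CH2:9][CH2:4][C@H:3]1C`, a ring of five atoms with N1 in it and both formal charges gone. Two bonds must form. C2-C3 forms. C9-C4 forms. C2-N1 drops to a single bond. C3-C4 drops to a single bond. C9-N1 is drawn single on both sides. The ethyl group stays on C2, and the methyl groups stay on C3 and N1. C2 and C3 are stereocentres in the product. The transition state is exo, with methyl as the reference group on the alkene.

I fix my terms now. Unless something else is named, an energy here is an electronic energy at B3LYP-D3(BJ)/def2-SVP in the gas phase and a barrier is counted from the complex of the two partners. By bond order is meant the Wiberg bond order in the IAO basis.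

I walk the path. I keep my eye on C2 and C3, and on C9 and C4. The point at 1% of the stretch of the path in which the bonds change has an electronic energy at B3LYP-D3(BJ)/def2-SVP in the gas phase of 1.3 kcal/mol above the complex of the two partners, with 2.85 Å for C2-C3 (bond order 0.08), 2.85 Å for C9-C4 (0.09).

Where does the transition state lie? The transition state is reached at 32% of the stretch of the path in which the bonds change. What do C2-C3 and C9-C4 show at that spot? The point at 32% of the stretch of the path in which the bonds change has an electronic energy at B3LYP-D3(BJ)/def2-SVP in the gas phase of 4.0 kcal/mol above the complex of the two partners, with 2.50 Å for C2-C3 (bond order 0.25), 2.45 Å for C9-C4 (0.28). How high is that climb? In the calculation it comes out as a barrier of 4.0 kcal/mol at B3LYP-D3(BJ)/def2-SVP in the gas phase, in electronic energy, above the complex of the two partners. Beside it the calculation has a barrier of 6.0 kcal/mol at ωB97M-V/def2-TZVP//B3LYP-D3(BJ)/def2-SVP in the gas phase, in electronic energy, above the complex of the two partners.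

Is this transition state early or late? Early or late is judged here by the bond orders: on average the two forming bonds have come 24% of their way at the transition state (early under 40%, late over 60%), which makes it early; the place on the way, in per cent of the stretch, is a second measure. Along the path the bonds change in one stage.

I move on along the path. My eye goes back to C2-C3 and C9-C4. The point at 97% of the stretch of the path in which the bonds change has an electronic energy at B3LYP-D3(BJ)/def2-SVP in the gas phase of 48.7 kcal/mol below the complex of the two partners, with 1.74 Å for C2-C3 (bond order 0.91), 1.63 Å for C9-C4 (0.96). The path goes on beyond the point at 97% of that stretch: the energy there is still 12.6 kcal/mol above the minimum at the product end of the path. The calculation gives a reaction energy of -61.3 kcal/mol at B3LYP-D3(BJ)/def2-SVP in the gas phase, in electronic energy, between the minima at the two ends of the path.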